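Student: I have a barrier for this rearrangement from one calculation; how does that number differ when the same saddle point is taken to other levels?

Tutor: Let us begin with the molecule itself, `FC(F)(F)C(F)(F)[C@H:8]([C:1]#[CH:3])[O:6][CH:2]=[CH2:4]`. C8 is the crowded crossroads of the drawing: it carries a hydrogen, the pentafluoroethyl group, the alkyne carbon C1 and the ether oxygen O6. C1 is triply bonded to C3, which ends the alkyne with a hydrogen. On the other side of O6 stands a vinyl group, C2 doubly bonded to the methylene end C4. Now look at the product, `FC(F)(F)C(F)(F)[CH:8]=[C:1]=[CH:3][CH2:4][CH:2]=[O:6]`. The two chain ends have met: C4-C3 forms. The link at the centre of the chain is gone: O6-C8 breaks. The remaining bonds are redrawn around these two. C2-O6 rises to a double bond, giving an aldehyde, and C4-C2 drops to a single bond. C8-C1 rises to a double bond, and C1-C3 is drawn as a double bond in the product, where it was a triple bond; C8, C1 and C3 now make up an allene. At the saddle point the reacting atoms form a ring of six atoms.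

The saddle point and the minima on both sides were optimised at B3LYP-D3(BJ)/def2-SVP; each further level is a single point on those geometries. As for the convention, energies are given in electronic energy at B3LYP-D3(BJ)/def2-SVP in the gas phase, unless something else is named, and a barrier is counted from the reactant at its lowest located minimum. Here the climb comes out as a barrier of 25.6 kcal/mol in electronic energy above the reactant at its lowest located minimum at B3LYP-D3(BJ)/def2-SVP in the gas phase.

What is open, then? Which way does each of the other three levels take this number, and by how much?

Take the shifts one level after another. For the first of them, in electronic energy in the gas phase, the change from B3LYP-D3(BJ)/def2-SVP to M06-2X/6-311+G(d,p)//B3LYP-D3(BJ)/def2-SVP raises the barrier, counted from the reactant at its lowest located minimum, by 4.3 kcal/mol. For the next one, in electronic energy in the gas phase, the change from B3LYP-D3(BJ)/def2-SVP to PBE0-D3(BJ)/def2-TZVP//B3LYP-D3(BJ)/def2-SVP moves the barrier, counted from the reactant at its lowest located minimum, by 0.0 kcal/mol, which counts as about the same. For the third, in electronic energy in the gas phase, the change from B3LYP-D3(BJ)/def2-SVP to ωB97X-D/def2-SVP//B3LYP-D3(BJ)/def2-SVP raises the barrier, counted from the reactant at its lowest located minimum, by 5.3 kcal/mol.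

Now the barriers themselves, in the same order of levels. The single point of the first level yields a barrier of 29.9 kcal/mol in electronic energy above the reactant at its lowest located minimum at M06-2X/6-311+G(d,p)//B3LYP-D3(BJ)/def2-SVP in the gas phase. The next one has a barrier of 25.7 kcal/mol in electronic energy above the reactant at its lowest located minimum at PBE0-D3(BJ)/def2-TZVP//B3LYP-D3(BJ)/def2-SVP in the gas phase. The third comes to a barrier of 30.9 kcal/mol in electronic energy above the reactant at its lowest located minimum at ωB97X-D/def2-SVP//B3LYP-D3(BJ)/def2-SVP in the gas phase.

You may also ask what the whole step is worth in energy, from ether to allenyl aldehyde. With the geometry's own level the calculation finds a -28.1 kcal/mol reaction energy in electronic energy between the separate, relaxed molecules of the two sides at B3LYP-D3(BJ)/def2-SVP in the gas phase. Next stands a -24.9 kcal/mol reaction energy in electronic energy between the separate, relaxed molecules of the two sides at M06-2X/6-311+G(d,p)//B3LYP-D3(BJ)/def2-SVP in the gas phase. Then we have a -30.5 kcal/mol reaction energy in electronic energy between the separate, relaxed molecules of the two sides at PBE0-D3(BJ)/def2-TZVP//B3LYP-D3(BJ)/def2-SVP in the gas phase. The list closes with a -28.7 kcal/mol reaction energy in electronic energy between the separate, relaxed molecules of the two sides at ωB97X-D/def2-SVP//B3LYP-D3(BJ)/def2-SVP in the gas phase.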